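The 1,3-dioxolan-2-yl member is drawn as `CC[N:8]=[N+:7]=[N-:5].C1COC(C[C:3]#[CH:2])O1>>CC[n:8]1[n:7][n:5][cH:2][c:3]1CC1OCCO1`, and the acetoxymethyl member as `CC[N:8]=[N+:7]=[N-:5].CC(=O)OCC[C:3]#[CH:2]>>CC[n:8]1[n:7][n:5][cH:2][c:3]1CCOC(C)=O`. The two reactions shown share their class: either one, taken from left to right as drawn, is a 1,3-dipolar cycloaddition of an azide to an alkyne.

Both members share their azide, ethyl azide, with the ethyl group on N8 and with N7 between N8 and the terminal atom N5. Both also share the alkyne end: C2 carries the terminal hydrogen, C3 carries a methylene carbon, and C3-C2 is drawn as a triple bond. The left-hand side of each reaction holds these two separate molecules; the right-hand side holds one molecule, a triazole whose ring runs through N8, N7, N5, C2 and C3. The right-hand side has two bonds that the left-hand side lacks: N8-C3 forms and N5-C2 forms, and the ring closes through them. None breaks, and C3-C2 stands on the right-hand side as a ring bond. The one change from member to member lies at the other end of the methylene carbon on C3. There the 1,3-dioxolan-2-yl member carries a 1,3-dioxolan-2-yl ring, bonded through its carbon between the two oxygens; the acetoxymethyl member carries an acetoxymethyl group, a second methylene carbon bearing the acetate oxygen. On each side of both reactions, this group stands one methylene carbon away from C3, an atom whose bonds change.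

Right-hand side less left-hand side, taken between the separate, relaxed molecules of the two sides: that is either member's reaction energy; structures are not part of the comparison: reactants and products are those optimised at B3LYP-D3(BJ)/def2-SVP for both levels; lower means further towards the negative; at 1.0 kcal/mol or less apart, two reaction energies are too close to call; gas phase and electronic energy are common to the four reaction energies. At B3LYP-D3(BJ)/def2-SVP, -79.2 kcal/mol is computed as the reaction energy of the 1,3-dioxolan-2-yl member, -77.3 kcal/mol as that of the acetoxymethyl member; the two differ by 1.9 kcal/mol, with the 1,3-dioxolan-2-yl member the lower. At ωB97M-V/def2-TZVP the 1,3-dioxolan-2-yl member shows a reaction energy of -78.3 kcal/mol, the acetoxymethyl member one of -76.9 kcal/mol; the two differ by 1.4 kcal/mol, with the 1,3-dioxolan-2-yl member the lower. The difference, the acetoxymethyl member's reaction energy less the 1,3-dioxolan-2-yl member's, is itself a reaction energy: that of a formal exchange, the acetoxymethyl member's reaction run forwards and the 1,3-dioxolan-2-yl member's run backwards. As the level changes, the 1,3-dioxolan-2-yl member's reaction energy shifts by +0.9 kcal/mol, the acetoxymethyl member's by +0.4 kcal/mol; the difference was +1.9 kcal/mol and becomes +1.4 kcal/mol: a change of 0.5 kcal/mol. The count for this class covers 420 pairs built from 327 reactions: this change of level shifts a reaction energy by 0.6 kcal/mol and the difference within a pair by 0.4 kcal/mol, median sizes; in eight pairs out of ten the difference changes by at most 0.8 kcal/mol; a lower member is named at B3LYP-D3(BJ)/def2-SVP in 264 pairs; at ωB97M-V/def2-TZVP that member stays lower in 237, gives way in none, and the call is too close in 27; this pair is part of that count. In the case of one more pair from this class, the difference at B3LYP-D3(BJ)/def2-SVP serves as the estimate at ωB97M-V/def2-TZVP, to within 0.8 kcal/mol eight times out of ten; of the 264 ranked pairs the ranking survives in 237; for a single reaction energy the median shift is 0.6 kcal/mol, above the difference's 0.4 kcal/mol yet under two times that; whether either level is right in itself, these counts do not say. This pair: a change of 0.5 kcal/mol in the difference, within the 0.8 kcal/mol that covers eight pairs in ten; the ranking is the same both times: the 1,3-dioxolan-2-yl member lies lower at B3LYP-D3(BJ)/def2-SVP and at ωB97M-V/def2-TZVP.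

How often such an estimate holds was counted on some computed cases of the class; for further cases it may hold less often.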